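I have two bonds to make in `C[N:8]=[N+:1]=[N-:6].Fc1ccccc1[C:7]#[CH:4]>>C[n:8]1[n:1][n:6][c:7](-c2ccccc2F)[cH:4]1`: N8-C4 and N6-C7. I find no bond that has to break. N8 carries the methyl group, and N6 is the terminal nitrogen of the azide. C4 is the alkyne carbon with the hydrogen, and C7 is the alkyne carbon with the fluorophenyl ring. N1 stands between N8 and N6 and takes no new partner. In the drawn product N8, N1, N6, C7 and C4 are closed up into a ring. The methyl group stays on N8 and the fluorophenyl ring stays on C7.

The step drawn here, read from left to right, is a 1,3-dipolar cycloaddition of an azide to an alkyne.

At the saddle point the reacting atoms form a ring of five atoms. I fix the structures now. The saddle point and the minima on both sides come from one optimisation at B3LYP-D3(BJ)/def2-SVP. Every other level I take up is a single point on those structures. Two things are open. How high is the barrier at each level? And how far does each level stand from the level of the optimisation?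

Here the level is B3LYP-D3(BJ)/def2-SVP in the gas phase, energies are told in electronic energy and a barrier is measured from the separated molecules, save where something else is named. I start there. The calculation puts the step at a barrier of 14.9 kcal/mol above the separated molecules, in electronic energy at B3LYP-D3(BJ)/def2-SVP in the gas phase. For the whole step I write down a -78.3 kcal/mol reaction energy between the separate, relaxed molecules of the two sides, in electronic energy at B3LYP-D3(BJ)/def2-SVP in the gas phase.

Now I take the three levels that share a basis set. On the same structures the first of them gives a barrier of 19.5 kcal/mol above the separated molecules, in electronic energy at B3LYP/6-31G(d)//B3LYP-D3(BJ)/def2-SVP in the gas phase. Beside it stands a -73.9 kcal/mol reaction energy between the separate, relaxed molecules of the two sides, in electronic energy at B3LYP/6-31G(d)//B3LYP-D3(BJ)/def2-SVP in the gas phase. Set against B3LYP-D3(BJ)/def2-SVP, B3LYP/6-31G(d)//B3LYP-D3(BJ)/def2-SVP raises the barrier, counted from the separated molecules, by 4.6 kcal/mol; both barriers are in electronic energy in the gas phase.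

What does the second give for the same saddle point? The answer is a barrier of 14.2 kcal/mol above the separated molecules, in electronic energy at B3LYP-D3(BJ)/6-31G(d)//B3LYP-D3(BJ)/def2-SVP in the gas phase. For the two sides I note a -79.3 kcal/mol reaction energy between the separate, relaxed molecules of the two sides, in electronic energy at B3LYP-D3(BJ)/6-31G(d)//B3LYP-D3(BJ)/def2-SVP in the gas phase. Set against B3LYP-D3(BJ)/def2-SVP, B3LYP-D3(BJ)/6-31G(d)//B3LYP-D3(BJ)/def2-SVP moves the barrier, counted from the separated molecules, by 0.7 kcal/mol: the two values count as about the same; both barriers are in electronic energy in the gas phase.

With the third of these the computed step has a barrier of 18.4 kcal/mol above the separated molecules, in electronic energy at M06-2X/6-31G(d)//B3LYP-D3(BJ)/def2-SVP in the gas phase. Its two sides are separated by a -83.8 kcal/mol reaction energy between the separate, relaxed molecules of the two sides, in electronic energy at M06-2X/6-31G(d)//B3LYP-D3(BJ)/def2-SVP in the gas phase. Set against B3LYP-D3(BJ)/def2-SVP, M06-2X/6-31G(d)//B3LYP-D3(BJ)/def2-SVP raises the barrier, counted from the separated molecules, by 3.5 kcal/mol; both barriers are in electronic energy in the gas phase.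

One level remains, with a basis set of its own. How high is the saddle point there? I read off a barrier of 20.1 kcal/mol above the separated molecules, in electronic energy at ωB97M-V/def2-TZVP//B3LYP-D3(BJ)/def2-SVP in the gas phase. The two sides come with a -78.1 kcal/mol reaction energy between the separate, relaxed molecules of the two sides, in electronic energy at ωB97M-V/def2-TZVP//B3LYP-D3(BJ)/def2-SVP in the gas phase. Set against B3LYP-D3(BJ)/def2-SVP, ωB97M-V/def2-TZVP//B3LYP-D3(BJ)/def2-SVP raises the barrier, counted from the separated molecules, by 5.2 kcal/mol; both barriers are in electronic energy in the gas phase.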